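`CC[c:4]1[n:5][n:6](CC)[c:1](=O)[o:8]1`

An ethyl group sits on C4 and another on N6 in the reaction as drawn, `CC[c:4]1[n:5][n:6](CC)[c:1](=O)[o:8]1>>CC[C:4]#[N+:5][N-:6]CC.O=[C:1]=[O:8]`. The step drawn here, read from left to right, is a loss of carbon dioxide from a 1,3,4-oxadiazol-2(3H)-one to a nitrile imine. The reactant `CC[c:4]1[n:5][n:6](CC)[c:1](=O)[o:8]1` is a ring of five atoms, C4, N5, N6, C1 and O8, in which the two nitrogens are neighbours and O8 links C1 to C4. C1 lies between N6 and O8 and carries the carbonyl oxygen outside the ring, while C4 lies between O8 and N5. No ring atom bears hydrogen. Two ring bonds break, C4-O8 and N6-C1, and these are the two bonds that hold the unit of C1, O8 and the carbonyl oxygen to the remaining ring atoms. That unit leaves as carbon dioxide, `O=[C:1]=[O:8]`, in which C1-O8 rises to a double bond. The other product, `CC[C:4]#[N+:5][N-:6]CC`, is an open chain: C4-N5 is a triple bond there, N5 bears a formal positive charge and N6 a formal negative charge. The geometries come from B3LYP-D3(BJ)/def2-SVP; the barriers, electronic energies in the gas phase, count from the reactant at its lowest located minimum. From B3LYP-D3(BJ)/def2-SVP to ωB97M-V/def2-TZVP this step's barrier goes from 54.0 kcal/mol to 59.3 kcal/mol: by +5.3 kcal/mol. Of its class 92 steps are computed alike: for them that move has a median of +5.7 kcal/mol, and eight of ten lie between +5.0 kcal/mol and +6.7 kcal/mol: this step lies inside that span. For a next step of this class computed alike: add the class's median to the barrier at B3LYP-D3(BJ)/def2-SVP and allow for 1.0 kcal/mol: in eight of ten or more of these steps the sum lay that near the barrier at ωB97M-V/def2-TZVP. Left as it stands, this step's 54.0 kcal/mol at B3LYP-D3(BJ)/def2-SVP lies 5.3 kcal/mol from its barrier at ωB97M-V/def2-TZVP; the sum with the median, 59.7 kcal/mol, is 0.4 kcal/mol off, within the allowance. None of the 92 steps counted is this step.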